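One group differs between the two molecules: the cyanomethyl member `[CH2:6]=[CH:8][CH2:1][B-:7](F)(F)[N+:5](=[CH2:3])CC#N` has a cyanomethyl group on N5, and the isopropyl member `C=CC[B-](F)(F)[N+](=C)C(C)C` has an isopropyl group on that atom. Nothing else is changed. Both undergo the same drawn step; for the cyanomethyl member it is `N#CC[N+:5]([B-:7](F)(F)[CH2:1][CH:8]=[CH2:6])=[CH2:3]>>N#CC[N:5]([B:7](F)F)[CH2:3][CH2:6][CH:8]=[CH2:1]`. What has to be known about this step, and what can be read off the drawing alone? C6 is the open end of the carbon-carbon double bond, and C6-C3 forms. C1 is the carbon held by boron, and C1-B7 breaks. C8-C1 rises to a double bond, while C6-C8 and N5-C3 each drop to a single bond. N5 is bonded to both C3 and B7, and the varied group therefore sits next to the atom that gains a bond and next to the atom that loses one.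

The open questions follow from that. Does the group on N5 alter the barrier, and in which direction? Does it touch the forming bond, the breaking bond, or both? Where does the step end?

A barrier means nothing until its terms are named: the level is ωB97M-V/def2-TZVP//B3LYP-D3(BJ)/def2-SVP in the gas phase, the energies are given in electronic energy and a barrier is counted from the reactant at its lowest located minimum, unless something else is named. In the calculation, from the isopropyl member to the cyanomethyl member the barrier in electronic energy above the reactant at its lowest located minimum at ωB97M-V/def2-TZVP//B3LYP-D3(BJ)/def2-SVP in the gas phase goes down by 3.7 kcal/mol, from 10.4 kcal/mol to 6.7 kcal/mol. Does that difference hang on the method that optimised the geometries? The barrier in electronic energy above the reactant at its lowest located minimum at B3LYP-D3(BJ)/def2-SVP in the gas phase for the cyanomethyl member, 3.3 kcal/mol, is lower than that for the isopropyl member, 7.1 kcal/mol.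

A barrier gives no geometry, and the saddle points have to be examined directly. Any talk of how far a bond has come needs a yardstick: bond orders are Wiberg bond orders in the IAO basis, at B3LYP-D3(BJ)/def2-SVP. Where on the path do the saddle points stand? Here the transition state is early in both members. How far have the two bonds come on average? The mean share of their change in bond order that the two forming and breaking bonds have made at the transition state of the cyanomethyl member, 26%, is smaller than that at the transition state of the isopropyl member, 39%.

Now one bond at a time. The new bond at C3 comes up for inspection: how long is C6-C3 at the saddle point? C6-C3 at the transition state of the isopropyl member, 2.07 Å, is shorter than that bond at the transition state of the cyanomethyl member, 2.22 Å. Then the bond at B7: what is the length of C1-B7 there? C1-B7 at the transition state of the cyanomethyl member, 1.74 Å, is shorter than that bond at the transition state of the isopropyl member, 1.83 Å. How evenly do the two bonds change? The synchronicity at the transition state of the isopropyl member, 0.84, is larger than that at the transition state of the cyanomethyl member, 0.77. And where does each member end up? The reaction energy in electronic energy between the reactant and the product, each at its lowest located minimum at ωB97M-V/def2-TZVP//B3LYP-D3(BJ)/def2-SVP in the gas phase for the isopropyl member, -23.1 kcal/mol, is higher than that for the cyanomethyl member, -27.7 kcal/mol.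

Does the C1-B7 distance at the transition state go along with the barrier in this pair?

In this pair the lower barrier in electronic energy above the reactant at its lowest located minimum at ωB97M-V/def2-TZVP//B3LYP-D3(BJ)/def2-SVP in the gas phase goes with the shorter C1-B7 distance at the transition state.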